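`O=[c:8]1[o:4][c:1](-c2ccc(-c3ccco3)s2)[n:9][s:6]1`

A: Start with what sits on the ring. The reactant is a five-membered ring with a thienyl group as its one substituent on carbon, and that thienyl group itself bears a furyl ring. C1 carries the thienyl group and stands between O4 and N9. C8 carries the carbonyl oxygen and stands between O4 and S6, and S6 is joined to N9.

B: And the step itself?

A: As drawn, it is `O=[c:8]1[o:4][c:1](-c2ccc(-c3ccco3)s2)[n:9][s:6]1>>O=[C:8]=[O:4].c1coc(-c2ccc([C:1]#[N+:9][S-:6])s2)c1`. The step drawn here, read from left to right, is a loss of carbon dioxide from a 1,3,4-oxathiazol-2-one to a nitrile sulfide.

B: Which bonds go?

A: Two bonds break, C1-O4 and S6-C8.

B: What would one expect from the structures alone?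

A: The forecaster reasoned that both bonds belong to one event, so the path should run in a single stage. It judged S6-C8 the weaker of the two. It expected S6-C8 to run ahead of C1-O4. It reasoned that ester-type delocalization would hold C1-O4 until C1-N9 had contracted toward a triple bond.

B: And the height of the climb, and the position of the saddle point?

A: The forecaster reasoned that little compensating bonding would appear until carbon dioxide was nearly formed, and it thought the barrier should suit a fragmentation that would need sustained heating. The forecaster expected the new triple bond and the second carbonyl double bond to mature late, so the transition state should sit past the midpoint.

B: Then to the path. What are the terms?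

A: For all that comes, energies are given in electronic energy at B3LYP-D3(BJ)/def2-SVP in the gas phase, unless something else is named, and a barrier is counted from the minimum at the reactant end of the path. Bond orders are Wiberg bond orders in the IAO basis and charges are IAO charges.

B: Where does the transition state lie?

A: The transition state lies at 48% of the stretch of the path in which the bonds change.

B: What do C1-O4 and S6-C8 look like around there?

A: In the calculation, at 50% of the stretch of the path in which the bonds change the electronic energy at B3LYP-D3(BJ)/def2-SVP in the gas phase is 33.8 kcal/mol above the minimum at the reactant end of the path, with C1-O4 at 2.06 Å (bond order 0.25), S6-C8 at 2.20 Å (0.52).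

B: How high is the barrier?

A: The calculation gives a barrier in electronic energy above the minimum at the reactant end of the path at ωB97M-V/def2-TZVP//B3LYP-D3(BJ)/def2-SVP in the gas phase that comes to 41.9 kcal/mol. Beside it stands a barrier in electronic energy above the minimum at the reactant end of the path at B3LYP-D3(BJ)/def2-SVP in the gas phase that comes to 33.8 kcal/mol. The blind forecast of 33.0 kcal/mol for the barrier in electronic energy above the minimum at the reactant end of the path at B3LYP-D3(BJ)/def2-SVP in the gas phase came out 0.8 kcal/mol too low, which counts as a hit.

B: Do the two bonds change together or one after the other?

A: The blind forecast that S6-C8 would change before C1-O4 along the path does not hold: along the path C1-O4 changes before S6-C8.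

B: Where does each bond reach the middle of its change?

A: C1-O4 reaches half of its change at 32% of the stretch of the path in which the bonds change, and S6-C8 reaches half of its change at 49% of that stretch. At the transition state, C1-O4 is further along than S6-C8. As to the standing of the transition state by bond order, the blind forecast that the transition state would be late holds: the two breaking bonds have made 61% of their change in bond order at the transition state, on average: by that measure (under 40% early, over 60% late) it is late; where it lies on the way, in per cent of the stretch, is another measure.

B: How many stages are there?

A: The blind forecast that the path would run in one stage holds: the path has a single stage.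

B: What remains of C1-O4 and S6-C8 as the stretch runs out?

A: On the computed path, at 96% of the stretch of the path in which the bonds change the electronic energy at B3LYP-D3(BJ)/def2-SVP in the gas phase is 19.8 kcal/mol above the minimum at the reactant end of the path, with C1-O4 at 2.46 Å (bond order 0.02), S6-C8 at 2.67 Å (0.11). The point at 96% of that stretch is not the path's end: its energy stands 12.0 kcal/mol above the minimum at the product end of the path. The calculation finds a reaction energy in electronic energy between the minima at the two ends of the path at B3LYP-D3(BJ)/def2-SVP in the gas phase that comes to 7.8 kcal/mol. On the same geometries the more reliable ωB97M-V/def2-TZVP gives this step a reaction energy of +17.9 kcal/mol.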